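Could you walk me through this step, `CC(C)(c1ccc(Br)cc1)[C:1]#[CH:7].C[S:5][OH:8]>>CC(C)(c1ccc(Br)cc1)[C:1](=[CH2:7])[S@:5](C)=[O:8]`, and tell me how high the climb is and what the transition state looks like?

The forecaster reasoned that sulfur must reach C1 beside a quaternary carbon with two methyl groups and a bromophenyl ring. That approach should raise the barrier. Before going on with that reasoning, let us read the drawing together. Partner A is `[CH:7]#[C:1]C(C)(C)c1ccc(Br)cc1`, which bears C1 and C7, and partner B is `C[S:5][OH:8]`, which bears H8, S5 and O8. The step drawn here, read from left to right, is a syn addition of a sulfenic acid to an alkyne over five centres, giving the vinyl sulfoxide. C1 and C7 are the two carbons of the triple bond, and C7 is the terminal one. In partner B the sulfur is bonded to a methyl group and to the oxygen, and H8 is bonded to that oxygen. Three changes are drawn: C1-S5 forms, C7-H8 forms and O8-H8 breaks.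

Now back to the forecaster. The forecaster assumed that the triple bond would be only weakly polarized, with no strong activating substituent on it. It reasoned that the step would have to rely on the lone pair of sulfur and on the proton offered by the oxygen-hydrogen bond. The forecaster argued that the addition must also reorganise the sulfenic acid into a sulfoxide, and it expected the surroundings of C1 to push the barrier upward. The forecaster pictured the hydrogen in mid-transfer at the saddle point. O8-H8 should be stretched but unbroken, and C7-H8 should already be advanced. With such a balance of partly formed and partly broken bonds, the transition state should stand in the central region of the path.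

Now for what the calculation gives, and one convention comes with it: energies are given in electronic energy at ωB97M-V/def2-TZVP//B3LYP-D3(BJ)/def2-SVP in the gas phase, unless something else is named, and a barrier is counted from the complex of the two partners. Which pairing of frontier orbitals lies closer? The gap from the HOMO of partner B to the LUMO of partner A at B3LYP-D3(BJ)/def2-SVP, 5.4 eV, is smaller than the gap from the HOMO of partner A to the LUMO of partner B at B3LYP-D3(BJ)/def2-SVP, 6.5 eV. And what does it cost to bend the partners into their saddle-point shapes? The electronic distortion energy of partner A at B3LYP-D3(BJ)/def2-SVP in the gas phase, 21.7 kcal/mol, is larger than that of partner B, 17.7 kcal/mol. Against that cost stands an electronic interaction energy of -35.6 kcal/mol between the two distorted partners at the transition state at B3LYP-D3(BJ)/def2-SVP in the gas phase.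

How high, then, is the climb? On the geometries optimised at B3LYP-D3(BJ)/def2-SVP, the saddle point's and those of the minima on both sides, the barrier in electronic energy above the complex of the two partners in the gas phase comes to 15.1 kcal/mol at B3LYP-D3(BJ)/def2-SVP, 14.9 kcal/mol at B3LYP-D3(BJ)/6-31G(d), 18.9 kcal/mol at M06-2X/6-31G(d), 11.5 kcal/mol at PBE0-D3(BJ)/def2-TZVP and 18.2 kcal/mol at ωB97M-V/def2-TZVP. The blind forecast of 27.0 kcal/mol for the barrier in electronic energy above the complex of the two partners at ωB97M-V/def2-TZVP//B3LYP-D3(BJ)/def2-SVP in the gas phase lies 8.8 kcal/mol over the calculated value. Over the whole step, the calculation has a reaction energy of -22.2 kcal/mol in electronic energy between the minima at the two ends of the path at ωB97M-V/def2-TZVP//B3LYP-D3(BJ)/def2-SVP in the gas phase.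

Let us turn to the saddle point itself and follow the hydrogen on its way across. The oxygen side opens with an O8-H8 distance of 0.98 Å at the reactant end of the path, and the optimised saddle point has an O8-H8 distance of 1.15 Å at the transition state. The forecast of 1.15 Å for O8-H8 is exactly the calculated value and counts as a hit. On the carbon side, the structure shows a C7-H8 distance of 1.46 Å. The forecast of 1.45 Å for C7-H8 is 0.01 Å shorter than the calculated value and counts as a hit. The other end of the path has a C7-H8 distance of 1.10 Å at the product end of the path. S5 and C1 make the third pair, with a C1-S5 distance of 2.37 Å at the transition state and a C1-S5 distance of 1.85 Å at the product end of the path.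

Distances tell part of the story, and bond orders let us ask how much of each bond is present. The bond orders are of Wiberg's kind, in the IAO basis, at B3LYP-D3(BJ)/def2-SVP. The saddle point carries a bond order of 0.36 for C7-H8 at the transition state, a bond order of 0.39 for C1-S5 and a bond order of 0.52 for O8-H8. Between the two alkyne carbons the structure has a bond order of 2.35 for C7-C1.

How far has each bond come? C7-H8 has covered 37% of the way to its product bond order, and O8-H8 has covered 38% of the way to its product bond order. At the transition state, O8-H8 and C7-H8 are about equally far along, and along the path O8-H8 and C7-H8 change together. For the sulfur bond, C1-S5 has covered 47% of the way to its product bond order at the transition state. The three forming and breaking bonds have made 41% of their change in bond order on average. The path has a single stage. The blind forecast that the transition state would be central holds: the transition state is central.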